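`N#C[C:6]([CH:2]=[CH2:9])=[CH2:7].COC[CH:1]=[S:5]`

What stays the same in both reactions is the diene, `N#C[C:6]([CH:2]=[CH2:9])=[CH2:7]`, with its cyano group on C6 and its two terminal carbons, C9 and C7. Also the same is the reacting unit of the partner, a carbon-sulfur double bond between C1 and S5. Let us write the methoxymethyl case on the board: `N#C[C:6]([CH:2]=[CH2:9])=[CH2:7].COC[CH:1]=[S:5]>>COC[C@H:1]1[CH2:9][CH:2]=[C:6](C#N)[CH2:7][S:5]1`. Two bonds form, C9-C1 and C7-S5, and the drawn product carries a six-membered ring. We can read more off the drawing: C1-S5 drops to a single bond, C9-C2 and C6-C7 drop to single bonds, and C2-C6 rises to a double bond.

Now the one change. Our two partners are `COC[CH:1]=[S:5]` and `[S:5]=[CH:1]C1CC1`, the methoxymethyl member and the cyclopropyl member. The group that differs sits on C1, an atom that gains a bond, and S5 is bonded to that same carbon. What does this swap do to the barrier? And where in the transition state does anything differ: at C9-C1, at C7-S5, or on C1 itself? Where does each step end?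

Before any energy we agree on the convention: unless something else is named, barriers are counted from the separated molecules and given in electronic energy, in the gas phase, at ωB97M-V/def2-TZVP//B3LYP-D3(BJ)/def2-SVP. The members are compared by their exo transition states, and the endo ones are left out. For the barrier itself, going from the methoxymethyl member to the cyclopropyl member raises the barrier in electronic energy above the separated molecules at ωB97M-V/def2-TZVP//B3LYP-D3(BJ)/def2-SVP in the gas phase by 2.1 kcal/mol, from 9.2 kcal/mol to 11.3 kcal/mol.

Let us look at each saddle point in turn, and agree on terms for that as well: by bond order is meant the Wiberg bond order in the IAO basis, by charge the IAO charge, at B3LYP-D3(BJ)/def2-SVP. The group stands on C1. The next bond to ask about is C9-C1. The optimised structures have a C9-C1 distance of 2.42 Å at the transition state of the methoxymethyl member, against a C9-C1 distance of 2.39 Å at the transition state of the cyclopropyl member. Then we move along to the sulfur end of the partner. How long is C7-S5 in each? In the calculation, C7-S5 at the transition state of the methoxymethyl member, 2.42 Å, is longer than that bond at the transition state of the cyclopropyl member, 2.38 Å.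

What charge sits on the carbon that bears the group? Here, the charge on C1 at the transition state of the methoxymethyl member, -0.25 e, is more negative than that at the transition state of the cyclopropyl member, -0.21 e. For the other reacting atoms we write down one line: the two members are about the same in the charge on C9, the charge on C7 and the charge on S5, all at the transition state. Where on the path do these structures stand? The transition state is early in both members.

We can now go to the end of the step, the drawn products `COC[C@H]1CC=C(C#N)CS1` and `N#CC1=CC[C@H](C2CC2)SC1`. There, the reaction energy in electronic energy between the separate, relaxed molecules of the two sides at ωB97M-V/def2-TZVP//B3LYP-D3(BJ)/def2-SVP in the gas phase for the methoxymethyl member, -47.4 kcal/mol, is lower than that for the cyclopropyl member, -42.0 kcal/mol. One last entry on the board puts the two barriers side by side again: the barrier in electronic energy above the separated molecules at B3LYP-D3(BJ)/def2-SVP in the gas phase for the methoxymethyl member, 2.3 kcal/mol, is lower than that for the cyclopropyl member, 5.1 kcal/mol.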